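If one saddle point can carry several numbers, which of them is the barrier?

Let us go slowly, and look at the bonds in `C/[N:7]=[C:5](\C1CC1)[N-:1][N+:2]#[C:3]c1ccccc1>>C[n:7]1[c:5](C2CC2)[n:1][n:2][c:3]1-c1ccccc1`: C3-N7 forms, and none breaks. On the left, N2 and C3 share a triple bond, and C5 and N7 share a double bond. N1 carries the negative formal charge and N2 the positive one. N1-C5 gains double-bond character, while N2-C3 drops to a double bond and C5-N7 to a single bond in the product's Kekulé form. The product has a five-membered ring. N7 bears the methyl group, C3 the phenyl group and C5 the cyclopropyl group.

The step drawn here, read from left to right, is a ring closure of an N-imidoyl nitrile imine to a 4H-1,2,4-triazole.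

Three questions are open now. How high is the climb to the saddle point on the way to the new ring? Does the figure move when we change the kind of energy? Does it move when we change the method on the same structures?

We need a convention to start from. Unless something else is named, an energy here is an electronic energy at ωB97M-V/def2-TZVP on geometries from B3LYP-D3(BJ)/def2-SVP in the gas phase and a barrier is counted from the reactant at its lowest located minimum. On that footing, the ring closure has a barrier of 3.7 kcal/mol in electronic energy above the reactant at its lowest located minimum at ωB97M-V/def2-TZVP//B3LYP-D3(BJ)/def2-SVP in the gas phase.

Now walk with me through the other kinds of energy, one at a time. Zero-point energy enters next, and the closure shows a barrier of 3.3 kcal/mol in electronic energy with zero-point energy above the reactant at its lowest located minimum at ωB97M-V/def2-TZVP//B3LYP-D3(BJ)/def2-SVP in the gas phase.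

The enthalpy of activation is the enthalpy of the saddle point minus that of the reactant, with zero-point and thermal energy counted in at constant pressure. For this closure the calculation has a barrier of 2.8 kcal/mol in enthalpy above the reactant at its lowest located minimum at ωB97M-V/def2-TZVP//B3LYP-D3(BJ)/def2-SVP in the gas phase.

Free energy is the next kind on our way, and here the step has a barrier of 4.1 kcal/mol in free energy (harmonic, 1 atm) above the reactant at its lowest located minimum at ωB97M-V/def2-TZVP//B3LYP-D3(BJ)/def2-SVP in the gas phase. The low modes can be handled another way, which gives a barrier of 3.9 kcal/mol in free energy (low modes after Grimme, 1 atm) above the reactant at its lowest located minimum at ωB97M-V/def2-TZVP//B3LYP-D3(BJ)/def2-SVP in the gas phase. Each of these two treatments can also go to another standard state, and the closure then shows a barrier of 4.1 kcal/mol in free energy (harmonic, 1 M) above the reactant at its lowest located minimum at ωB97M-V/def2-TZVP//B3LYP-D3(BJ)/def2-SVP in the gas phase and a barrier of 3.9 kcal/mol in free energy (low modes after Grimme, 1 M) above the reactant at its lowest located minimum at ωB97M-V/def2-TZVP//B3LYP-D3(BJ)/def2-SVP in the gas phase.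

That leaves the third question, so keep the structures and change the method. Level after level on the same structures (the saddle point and the minima on both sides, from B3LYP-D3(BJ)/def2-SVP), the barrier in electronic energy above the reactant at its lowest located minimum in the gas phase reads 4.3 kcal/mol at B3LYP-D3(BJ)/def2-SVP, 4.4 kcal/mol at B3LYP-D3(BJ)/def2-TZVP, 4.3 kcal/mol at ωB97X-D/6-311+G(d,p) and 3.7 kcal/mol at ωB97M-V/def2-TZVP. Each method can also be set against the one that produced the geometries. With B3LYP-D3(BJ)/def2-SVP as the reference, B3LYP-D3(BJ)/def2-TZVP//B3LYP-D3(BJ)/def2-SVP moves the barrier, counted from the reactant at its lowest located minimum, by no more than 0.1 kcal/mol, in electronic energy in the gas phase: the two values count as about the same. The other comparison runs the same way. From B3LYP-D3(BJ)/def2-SVP to ωB97X-D/6-311+G(d,p)//B3LYP-D3(BJ)/def2-SVP the barrier, counted from the reactant at its lowest located minimum, moves by 0.0 kcal/mol: the two values count as about the same; both barriers are in electronic energy in the gas phase.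

Last, look at where the step leads, the triazole ring.

The closure shows a reaction energy that comes to -54.5 kcal/mol in electronic energy between the minima at the two ends of the path at B3LYP-D3(BJ)/def2-SVP in the gas phase.

The closure shows a reaction energy that comes to -62.8 kcal/mol in electronic energy between the minima at the two ends of the path at ωB97M-V/def2-TZVP//B3LYP-D3(BJ)/def2-SVP in the gas phase.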